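`S(N[C:9](=O)[C:6]1([F:3])[CH2:8][CH2:10][N:5]([c:4]2[c:2](cc3c(COC3=O)n2)C#N)[CH2:1][CH2:7]1)(=O)(c1ccc(Cl)s1)=O`

You are looking at a pyridine ring fused to a lactone ring, with a piperidine ring joined to the pyridine through the bond C4-N5, and from C6 of that piperidine the carbonyl carbon C9 leads through a sulfonamide to a chlorothiophene ring. Here is the drawing: `S(N[C:9](=O)[C:6]1([F:3])[CH2:8][CH2:10][N:5]([c:4]2[c:2](cc3c(COC3=O)n2)C#N)[CH2:1][CH2:7]1)(=O)(c1ccc(Cl)s1)=O`

Behind both energies and geometries stands OrbMol v2 (a neural network potential). What moves here? No bond forms or breaks: this is a piperidine ring passing out of its chair. Follow C10-C8-C6-C7-C1-N5 on the drawing: that chain carries the motion, and N5 bonds back to C10. F3 on C6 is equatorial and C9 on C6 is axial in the starting chair.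

The forecaster began from a saturated ring of the cyclohexane kind, with its familiar cost for leaving the chair at a crest and a twist-boat some way above the chair. Then came the features of this molecule. N5, bonded to an electron-poor pyridine ring, was taken to be flattened by conjugation, which eased the torsional cost and the eclipsing around C1 and C10, though the cyano group on C2 pressing against those methylenes might hand back a small penalty. The axial C9 was judged to suffer contacts with the axial hydrogens on the carbons next to N5, contacts that the twist-boat relieved, while F3 was thought too small to add much. That destabilised the start and lowered both the barrier and the end energy a little. Contact between the amide hydrogen and F3 was expected to survive the motion and change little, and the forecaster settled on a barrier just under the cyclohexane value and an end somewhat nearer the start than in the baseline.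

What did the calculation find? From the chair the ring passes to a twist-boat. The scale is gas-phase electronic energy, from the starting form, where nothing else is named. The path climbs to a saddle point 8.2 kcal/mol above the start in electronic energy. The path began from a single initial conformer. The same step carries a free energy barrier of 8.2 kcal/mol at 298 K (Grimme's treatment of low modes). The guess of 9.5 kcal/mol for the barrier in electronic energy ended up 1.3 kcal/mol too high. What does the nitrogen do meanwhile? The angle sum at N5 moves from about 350° through 357° at the saddle to about 355°. The twist about C4-N5 (zero when flat) measures about 35° at the saddle point. The potential approximates ωB97M-V with def2-TZVPD. Where does the path end? The second minimum sits 1.7 kcal/mol above the first in electronic energy. In free energy at 298 K the end lies at 1.5 kcal/mol against the start. The path also holds 6.5 kcal/mol in electronic energy for the reverse step. For end minus start in electronic energy the guess was 4.5 kcal/mol, 2.8 kcal/mol too high. Other ways out of this chair, and the other chair, were not computed. A chair with an axial group need not be the lower of the ring's two chairs.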